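Look at the two structures with me, and begin where the forecaster began. The forecaster thought of the step as a shift of an acyl-type group joined to a ring closure. It reasoned that the drawn structures offered no cheap means of doing this.

What do the structures themselves show? The reactant is `[H]/N=[C:3](\C[CH:9]=[O:4])[C:8](=O)O` and the product is `[H]/N=[C:3]1\C[C@@H:9]1[O:4][C:8](=O)O`. In the reactant the imine carbon C3 bears the carboxyl carbon C8 and a methylene group, and that methylene group bears the aldehyde carbon C9 with its oxygen O4. In the product C3, the methylene carbon and C9 make up a ring of three atoms, and O4 sits between C9 and C8. So C3-C9 forms, C8-O4 forms, and C8-C3 breaks. The aldehyde bond C9-O4 drops to a single bond. The four reacting atoms C3, C8, O4 and C9 make a ring of four atoms at the transition state.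

How did the forecaster get from there to a barrier? The forecaster reasoned that C8 would be a poor migrating group, since its two oxygens were thought to pull electron density toward themselves. It reasoned that the aldehyde carbon would have to accept a new carbon-carbon bond while its oxygen should give to C8. The forecaster pictured all partial bonds as stretched, with the carboxyl carbon expected to bridge C3 and O4. From this it expected a very high barrier.

And the geometry? The forecaster thought that C3-C9 should still be long, since the small ring would be only partly made. It expected C8-O4 to be somewhat shorter, because the migrating group should already be partly attached to oxygen as it left C3. The forecaster judged bond making and bond breaking to be balanced and neither side to be strongly favoured, so it expected a central transition state.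

Now to the calculation, geometry before energy. The saddle point shows lengths of 1.75 Å for C3-C9 and 1.66 Å for C8-O4 and 1.89 Å for C8-C3 at the transition state. A word on terms before you read any bond order: by bond order is meant the Wiberg bond order in the IAO basis, by charge the IAO charge, at B3LYP-D3(BJ)/def2-SVP on the data set's geometries. The calculation gives a C3-C9 bond order of 0.50 at the transition state, a C8-O4 bond order of 0.54 and a C8-C3 bond order of 0.42. The aldehyde bond shows a C9-O4 bond order of 1.25. How far has each forming bond come? C3-C9 has made 50% of its change in bond order, and C8-O4 has made 53% of its change in bond order. On the breaking bond: C8-C3 has made 54% of its change in bond order. On all three: on average the three forming and breaking bonds stand at 52% of their change in bond order. The calculation also gives a synchronicity of 0.97 at the transition state.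

How high is the climb? You need the convention before any energy: the level is B3LYP-D3/TZVP in the gas phase and the energies are given in electronic energy, unless something else is named; a barrier is counted from the reactant as the data set optimised it on its own. The RGD1 data set reports no path followed from this saddle point at a DFT level; it assigned the saddle point to this reaction with a trained classifier; the energies, at B3LYP-D3/TZVP, are the set's own, and the bond orders and charges are ours, at B3LYP-D3(BJ)/def2-SVP on the set's geometries. The calculation gives a 97.2 kcal/mol barrier in electronic energy at B3LYP-D3/TZVP in the gas phase (above the reactant as the data set optimised it on its own). Between the two sides it gives a 28.6 kcal/mol reaction energy in electronic energy at B3LYP-D3/TZVP in the gas phase (between the molecules of the two sides, each as the data set optimised it on its own). At this level the calculation favours the reactant side more strongly than was forecast. For the way back it gives a reverse barrier of 68.6 kcal/mol in electronic energy at B3LYP-D3/TZVP in the gas phase (above the product as the data set optimised it on its own).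

What became of the forecast, item by item? On the barrier: the blind forecast of 70.0 kcal/mol for the barrier in electronic energy at B3LYP-D3/TZVP in the gas phase (above the reactant as the data set optimised it on its own) was 27.2 kcal/mol too low. On the ring-closing bond: the blind forecast of 2.05 Å for C3-C9 at the transition state was 0.30 Å too long. On the bond from the carboxyl carbon to oxygen: the forecast of 1.95 Å for C8-O4 was 0.29 Å too long. On the position of the saddle point: the blind forecast that the transition state would be central holds: the saddle point is central.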